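`CC[c:3]1o[cH:2][cH:7][cH:1]1.CC(=O)OC[CH:6]=[O:4]`

An ethyl group sits on C3 of the diene `CC[c:3]1o[cH:2][cH:7][cH:1]1`, a hydrogen sits on C2, and the ring oxygen stands between these two carbons. The inner carbons C1 and C7 carry one hydrogen each, and the five-membered ring holds no other group. The dienophile `CC(=O)OC[CH:6]=[O:4]` offers the carbon-oxygen double bond of an aldehyde, C6-O4. C6 carries a hydrogen and the acetoxymethyl group, and O4 carries no group at all. Both partners have two unlike ends: C3 with its ethyl group against C2 with its hydrogen, and carbon C6 against oxygen O4.

Two pairings of these ends are open. In the ortho pairing, C3-C6 and C2-O4 form, as in `CC[c:3]1o[cH:2][cH:7][cH:1]1.CC(=O)OC[CH:6]=[O:4]>>CC[C@:3]12O[C@H:2]([CH:7]=[CH:1]1)[O:4][C@H:6]2COC(C)=O`. In the meta pairing, C2-C6 and C3-O4 form, as in `CC[c:3]1o[cH:2][cH:7][cH:1]1.CC(=O)OC[CH:6]=[O:4]>>CC[C@:3]12O[C@H:2]([CH:7]=[CH:1]1)[C@@H:6](COC(C)=O)[O:4]2`. In both pairings C1-C7 rises to a double bond, C3-C1 drops to a single bond, C7-C2 drops to a single bond and C6-O4 drops to a single bond, all in the same step. The ring oxygen stays in place and ends up as a one-atom bridge between C3 and C2, each of which now carries four single bonds. Each pairing then splits again by name, endo or exo, with the acetoxymethyl group as the reference group, and the two products of a pairing differ in the configuration at C6. The ortho pairing leads to `CC[C@]12C=C[C@H](O[C@H]1COC(C)=O)O2` on the exo path and `CC[C@]12C=C[C@H](O[C@@H]1COC(C)=O)O2` on the endo path; the meta pairing leads to `CC[C@@]12C=C[C@@H](O1)[C@@H](COC(C)=O)O2` on the exo path and `CC[C@@]12C=C[C@@H](O1)[C@H](COC(C)=O)O2` on the endo path. On all four paths the reacting atoms form a ring of six atoms at the transition state.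

For what comes next, by bond order is meant the Wiberg bond order in the IAO basis, at B3LYP-D3(BJ)/def2-SVP. Three questions stand open for these four paths. How far has each new bond come at each transition state? How high does each transition state lie above the two separate molecules? And what separates the paths: the pairing of the ends, or the endo or exo name?

Take the exo ortho path. Its optimised saddle point has lengths of 1.92 Å for C3-C6 and 1.99 Å for C2-O4 at the transition state of the exo ortho path. C3-C6 has covered 61% of the way to its product bond order, and C2-O4 has covered 42% of the way to its product bond order. The endo ortho path makes the same two bonds and has lengths of 1.89 Å for C3-C6 and 1.98 Å for C2-O4 at the transition state of the endo ortho path. In this structure, C3-C6 has covered 61% of the way to its product bond order, and C2-O4 has covered 42% of the way to its product bond order. The meta paths make the other two bonds, C2-C6 and C3-O4. The exo meta path shows lengths of 1.86 Å for C2-C6 and 2.05 Å for C3-O4 at the transition state of the exo meta path. Here C2-C6 has covered 63% of the way to its product bond order, and C3-O4 has covered 37% of the way to its product bond order. The endo meta path shows lengths of 1.86 Å for C2-C6 and 2.06 Å for C3-O4 at the transition state of the endo meta path. Here C2-C6 has covered 64% of the way to its product bond order, and C3-O4 has covered 36% of the way to its product bond order.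

With the geometries of the four transition states in hand, the question of height comes up. Energies are given in electronic energy at ωB97M-V/def2-TZVP//B3LYP-D3(BJ)/def2-SVP in the gas phase and a barrier is counted from the separated molecules, unless something else is named. The calculation places the four paths, in rising order of the barrier in electronic energy above the separated molecules at ωB97M-V/def2-TZVP//B3LYP-D3(BJ)/def2-SVP in the gas phase: the endo meta path, 19.0 kcal/mol, and the exo meta path, 19.9 kcal/mol, about the same; the endo ortho path, 22.2 kcal/mol; the exo ortho path, 24.1 kcal/mol. Between the two meta paths, the barrier in electronic energy above the separated molecules at ωB97M-V/def2-TZVP//B3LYP-D3(BJ)/def2-SVP in the gas phase of the exo meta path and that of the endo meta path lie 0.9 kcal/mol apart, which counts as about the same. The endo meta path and the exo meta path lie too close to name a winner. Between the two endo paths, the barrier in electronic energy above the separated molecules at ωB97M-V/def2-TZVP//B3LYP-D3(BJ)/def2-SVP in the gas phase of the endo meta path lies 3.2 kcal/mol below that of the endo ortho path. Between the endo meta path and the exo ortho path, the barrier in electronic energy above the separated molecules at ωB97M-V/def2-TZVP//B3LYP-D3(BJ)/def2-SVP in the gas phase of the exo ortho path lies 5.1 kcal/mol above that of the endo meta path.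

Back to the meta transition states: which of the two new bonds has come further there? At the transition state of the exo meta path, C3-O4 is less advanced than C2-C6, and at the transition state of the endo meta path, C3-O4 is less advanced than C2-C6. Where on the path do the four transition states stand? The transition state is central in all four paths.

Now to the products: the calculation places them, in rising order of the reaction energy in electronic energy between the separate, relaxed molecules of the two sides at ωB97M-V/def2-TZVP//B3LYP-D3(BJ)/def2-SVP in the gas phase: the endo meta path, -3.2 kcal/mol, and the exo meta path, -2.3 kcal/mol, about the same; the exo ortho path, -0.8 kcal/mol, and the endo ortho path, -0.5 kcal/mol, about the same. Does the reaction energy go along with the barrier here? Among the four paths, in every pair that differs in both, the lower barrier in electronic energy above the separated molecules at ωB97M-V/def2-TZVP//B3LYP-D3(BJ)/def2-SVP in the gas phase goes with the lower reaction energy between the separate, relaxed molecules of the two sides; in one further pair the barrier differs though the reaction energy does not.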